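Which bonds have to be made and broken in `COc1ccc([C:8]2=[CH:3][CH2:5][C:7](=O)[O:9][CH2:6]2)cc1>>COc1ccc([C:8]([CH:3]=[CH2:5])=[CH2:6])cc1.O=[C:7]=[O:9]`? C5-C7 breaks and C6-O9 breaks. Atoms that start out unbonded stay unbonded here. The other four changes fall on bonds already present: C5-C3 rises to a double bond, C8-C6 rises to a double bond, O9-C7 rises to a double bond, and C3-C8 drops to a single bond.

What do these atoms look like in the reactant? `COc1ccc([C:8]2=[CH:3][CH2:5][C:7](=O)[O:9][CH2:6]2)cc1` holds a six-membered ring made of C8, C3, C5, C7, O9 and C6. The ring's one double bond joins C8 and C3. C7 is the carbonyl carbon of an ester group, and O9 is the ester oxygen inside the ring. C5 and C6 are methylene carbons, and C3 bears one hydrogen. C8 carries a benzene ring with a methoxy group at the para position.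

What comes out at the other end? The two cuts take C7 and O9 out of the ring, and with the carbonyl oxygen on C7 they leave as carbon dioxide, `O=C=O`. The four carbons left behind form an open chain in `[CH2:5]=[CH:3][C:8](=[CH2:6])c1ccc(OC)cc1`: methylene C6 is doubly bonded to C8, C8 is singly bonded to C3, and C3 is doubly bonded to methylene C5. The benzene ring stays on C8 with its methoxy group. One molecule becomes two, and the six-membered ring of the reactant is gone. Outside the benzene ring, the reactant as drawn has two double bonds and the products have four.

How high is the saddle point that joins this ring to the two products?

Energies are electronic, at B3LYP-D3(BJ)/def2-SVP; the barrier is counted from the minimum at the reactant end of the path; each number in a solvent rests on single points at the gas-phase geometries and is set against the gas phase; 0.5 kcal/mol or less counts as about the same. The calculation finds a barrier of 41.5 kcal/mol in the gas phase for this step.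

For acetonitrile, the conductor-like model lowers the barrier by 1.8 kcal/mol; SMD lowers it by 1.3 kcal/mol. For toluene, the conductor-like model lowers the barrier by 0.9 kcal/mol; SMD lowers it by 0.4 kcal/mol: the second counts as about the same as in the gas phase. Of the two solvents in the conductor-like model, acetonitrile gives the lower barrier, by 0.9 kcal/mol.

By charge is meant the IAO charge. The labelled atoms are C8, C3, C5, C7, O9 and C6 of the ring as drawn, where C5-C7 breaks, C6-O9 breaks, C5-C3, C8-C6 and O9-C7 each rise to a double bond, and C3-C8 drops to a single bond. The labelled atoms bear about as much charge, whatever its sign, at the transition state as at the reactant end of the path. Of every 100 steps computed alike whose labelled atoms bear about as much charge, signs aside, at the transition state, acetonitrile in the conductor-like model lowers the barrier in 54, leaves it about the same in 33 and raises it in 13: this step is one of the 54 with the lower barrier; in SMD acetonitrile lowers this step's barrier.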